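`[H]/N=C(N)\[CH:2]=[C:3](\[NH2:1])[CH2:6]C`

C3 of the reactant carries an amino group and an ethyl group, and its neighbour C2 carries one hydrogen and a carbon that bears an imine nitrogen and a second amino group: `[H]/N=C(N)\[CH:2]=[C:3](\[NH2:1])[CH2:6]C>>[H]/N=C(/N)[CH:2]([C-:3]=[NH2+:1])[CH2:6]C`. The steps classed with this one are steps that start from one molecule, taken from a public data set and computed anew; they share one pattern of bonds with it: a carbon-carbon bond forms, a carbon-carbon bond breaks, a carbon-nitrogen single bond becomes a double bond and a carbon-carbon double bond becomes a single bond. In the steps of one class the same bonds change and the same ones share an atom; the members have at most 10 non-hydrogen atoms. In this molecule the carbon-carbon double bond of that pattern is C3-C2, and the carbon-nitrogen single bond is C3-N1, where N1 is the nitrogen of the amino group on C3. The imine nitrogen has one hydrogen, and each amino nitrogen has two. The reactant as drawn has no formal charges. The ethyl group is attached to C3 through its methylene end, C6, and its methyl carbon lies beyond C6. C6 is the atom that changes partners: C6-C3 breaks and C6-C2 forms, which joins the ethyl group to the neighbouring carbon. C3-N1 rises to a double bond, and C3-C2 drops to a single bond. At the saddle point C2, C3 and C6 form a three-membered ring, and N1 lies outside it. In the product C2 bears one hydrogen, the ethyl group, C3 and the imine-bearing carbon. C3 now has two neighbours, C2 and N1, and a formal negative charge. N1 now bears two hydrogens and a formal positive charge, which leaves the molecule as drawn neutral overall. One level throughout, B3LYP-D3(BJ)/def2-SVP, geometries and harmonic frequencies included; 298.15 K, an ideal gas at 1 atm; in this class one molecule passes through the saddle point; each barrier is taken from the minimum at the reactant end of the path. To the electronic barrier are added the changes in zero-point energy and thermal enthalpy and the entropy term, which is minus the temperature times the change in entropy. This step's barrier goes from 79.5 kcal/mol in electronic energy to 77.0 kcal/mol in free energy: by -2.5 kcal/mol. 110 steps counted for the class: a median correction of -1.6 kcal/mol, four in five between -2.5 kcal/mol and -0.8 kcal/mol; this step's correction lies at the lower end of that range. A margin of 0.9 kcal/mol around the electronic barrier less 1.6 kcal/mol took in at least four in five of these steps: keep it for a further step. Checked on this step itself: 77.9 kcal/mol from the rule, 77.0 kcal/mol from the calculation, a distance of 0.9 kcal/mol, inside the margin.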